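At the reactant end of the path every bond still stands as drawn on the left-hand side of `[CH2:3]=[O+:4][O-:2].CS[C:6](C)=[CH2:9]>>CS[C@@:6]1(C)[CH2:3][O:4][O:2][CH2:9]1`. The carbonyl oxide `C=[O+][O-]` meets the alkene `C=C(C)SC`, and the drawn product is `CSC1(C)COOC1`. The step drawn here, read from left to right, is a 1,3-dipolar cycloaddition of a carbonyl oxide to an alkene.

In the carbonyl oxide, C3 is a methylene carbon with two hydrogens, doubly bonded to O4. O4 carries the formal positive charge and is singly bonded to O2, a terminal oxygen that carries the formal negative charge. This three-atom chain bears no substituent other than the two hydrogens on C3. The alkene has its double bond between C6 and C9. C9 is a methylene end with two hydrogens. C6 bears a methyl group and a methylthio group, the latter attached through its sulfur atom, so the sulfur stands directly on one of the two alkene carbons.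

Two bonds form in this step. C3-C6 forms between the methylene carbon of the carbonyl oxide and the substituted alkene carbon. O2-C9 forms between the terminal oxygen and the methylene end of the alkene. C3-O4 drops to a single bond, and C6-C9 drops to a single bond; each of these two atom pairs stays joined in the product. The bond between the two oxygen atoms is single on both sides of the drawing, and the formal charges on O4 and O2 are absent from the product.

The atoms C6, C3, O4, O2 and C9 make up a five-membered ring in the product, with the two oxygen atoms adjacent and a methylene group on each side of C6. The methyl and methylthio groups stay on C6 through the step, so C6 in the product has four groups: these two, the C3 methylene and the C9 methylene. The product is drawn with a stereo mark at C6, but only the atom labels tell these methylenes apart, so C6 is not a stereocentre. The transition state of this path has the exo shape. Endo and exo go by the alkene's methyl group here, and not by its thioether group.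

Counted from the complex of the two partners, the energies are electronic, at B3LYP-D3(BJ)/def2-SVP in the gas phase; how far a bond has come is measured by the share made of its change in Wiberg bond order from end to end of the path. 7.5 kcal/mol is the barrier, -52.4 kcal/mol the reaction energy. The saddle point in numbers: C3-C6 2.30 Å (bond order 0.27) and O2-C9 2.33 Å (bond order 0.24). At the saddle point the two forming bonds have come 25% of their way on the mean; its class, 97 steps computed alike, has a median of 21%, with eight of ten from 17% to 27%: this step lies inside that span. Halved at the median of their reaction energies, -52.6 kcal/mol, these steps show a median of 20% at the saddle points of the more downhill half and of 25% in the other half: in this class the bonds have come less far at the saddle points of the more downhill steps; this step is of the less downhill half. Three classes, computed alike and ordered by their median reaction energies, each with that median and, behind it, the median of how far the bonds have come at its saddle points: this step's class, 97 steps: -52.6 kcal/mol, 21%; a propargyl Claisen-type [3,3]-sigmatropic rearrangement to an allene, 150 steps: -23.1 kcal/mol, 39%; a four-electron ring opening of a 1-azetine, 338 steps: -6.2 kcal/mol, 47%. In this step's class the bonds have come within 6 points of the class's median in eight of ten or more of the steps: so much to allow for on a next step of the class; less far the more downhill that next step is.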